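In `c1n[cH:2][n:7][n:9][cH:3]1.C[Si](C)(C)C[C:1]#[CH:6]>>C[Si](C)(C)C[c:1]1[cH:3]cn[cH:2][cH:6]1.[N:9]#[N:7]`, the bonds to be made are C3-C1 and C2-C6, and the bonds to be broken are C3-N9 and N7-C2. As drawn, from left to right, this step is a Diels-Alder reaction of a triazine or pyridazine with an alkyne in which dinitrogen leaves in the same kinetic step. From the saddle point the path followed at this level leads down to the aromatic ring and dinitrogen and passes the bicyclic adduct's geometry without stopping at a minimum.

What is the ring that reacts? The molecule `c1[cH:3][n:9][n:7][cH:2]n1` is a six-membered ring of three nitrogen and three carbon atoms. N9 and N7 are neighbours. C3 stands between N9 and an unlabelled ring carbon, and C2 stands between N7 and the third ring nitrogen. C2 and C3 each bear one hydrogen.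

What is the partner? The molecule `[CH:6]#[C:1]C[Si](C)(C)C` is a terminal alkyne, with C1 and C6 joined by the triple bond. C6 bears one hydrogen. C1 bears a methylene group, and that methylene carries the trimethylsilyl group.

What is new in the product? The new ring of `C[Si](C)(C)C[c:1]1[cH:3]cn[cH:2][cH:6]1` is a pyridine, in which C1 and C6 stand in the places of N9 and N7. C3, C2 and C6 each bear one hydrogen, and C1 bears the methylene group and stands across the ring from the nitrogen atom.

Geometries from B3LYP-D3(BJ)/def2-SVP; on them electronic energies in the gas phase, barriers from the separated molecules. The barrier of this step: 18.2 kcal/mol at B3LYP-D3(BJ)/def2-SVP; 23.2 kcal/mol at ωB97M-V/def2-TZVP; the move, +5.0 kcal/mol. Of its class 296 steps are computed alike: for them that move has a median of +4.1 kcal/mol, and eight of ten lie between +3.0 kcal/mol and +6.4 kcal/mol: this step lies inside that span. For a next step computed alike expect the barrier at ωB97M-V/def2-TZVP within 2.3 kcal/mol of its barrier at B3LYP-D3(BJ)/def2-SVP plus the class's median: the sum lay that near in eight of ten or more of the steps counted. This step's own barriers, 18.2 kcal/mol at B3LYP-D3(BJ)/def2-SVP and 23.2 kcal/mol at ωB97M-V/def2-TZVP, differ by 5.0 kcal/mol; counting the median in, the sum is 22.3 kcal/mol, the distance 0.9 kcal/mol: within the allowance. This step is one of the 296 steps counted.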